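The forecaster saw the structures, the bonds that change, the level and the medium. It saw no number of the calculation. I start where it started, with the drawing: `C[C:7](=[O:5])[O:6][C@:3](C)(c1ccc([N+](=O)[O-])cc1)[CH3:1]>>C[C:7]([OH:5])=[O:6].C[C:3](c1ccc([N+](=O)[O-])cc1)=[CH2:1]`. As drawn, from left to right, this step is an ester pyrolysis (syn elimination of an acid from a carboxylic or carbonic ester).

I read the left side atom by atom. C3 carries four groups: O6, a methyl group, a para-nitrophenyl ring and the methyl carbon C1. O6 links C3 to the acyl carbon C7. C7 also bears a methyl group and the carbonyl oxygen O5. H1 is one of the hydrogens on C1.

Now the right side. Two molecules stand there. One is acetic acid, with the former H1 now on O5. The other is an alkene, with C1 and C3 joined by a double bond and the ring still on C3.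

I commit to the list of drawn changes. H1-O5 forms. H1-C1 breaks. C3-O6 breaks. C1-C3 rises to a double bond. O6-C7 rises to a double bond. C7-O5 drops to a single bond. The reacting atoms H1, O5, C7, O6, C3 and C1 form a ring of six atoms in the transition state. That is what the drawing gives me.

Next comes what the forecaster made of it. The forecaster reasoned that positive charge would build on C3 as C3-O6 stretched. It thought a tertiary benzylic centre would stabilise that charge well. It argued that the para nitro group would work against the help of the ring. It judged that this group would push the barrier toward the upper part of the range it guessed for a tertiary ester. It reasoned that the heterolytic character would make C3-O6 the most advanced coordinate. It expected H1-O5 to be partly made and still long. It concluded that the transition state would be central, since the ionic bond-breaking should be far along while the proton should be only partway across.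

Now I turn to the calculation. The setting, unless another is named: free energy (low modes after Grimme, 1 atm), ωB97M-V/def2-TZVP//B3LYP-D3(BJ)/def2-SVP, the gas phase, with a barrier measured from the reactant at its lowest located minimum.

How high is the top? The calculation gives a 41.6 kcal/mol barrier at ωB97M-V/def2-TZVP//B3LYP-D3(BJ)/def2-SVP in the gas phase, in free energy (low modes after Grimme, 1 atm), above the reactant at its lowest located minimum. The blind forecast of 38.0 kcal/mol for the barrier in free energy (low modes after Grimme, 1 atm) above the reactant at its lowest located minimum at ωB97M-V/def2-TZVP//B3LYP-D3(BJ)/def2-SVP in the gas phase was 3.6 kcal/mol too low. The balance of the step stands at a 1.2 kcal/mol reaction energy at ωB97M-V/def2-TZVP//B3LYP-D3(BJ)/def2-SVP in the gas phase, in free energy (low modes after Grimme, 1 atm), between the separate, relaxed molecules of the two sides.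

I move to the geometry and take the carbon-oxygen bond to begin with. The starting structure has C3-O6 measuring 1.46 Å at the reactant end of the path. The saddle point has C3-O6 measuring 2.17 Å at the transition state. The forecast of 2.10 Å for C3-O6 was 0.07 Å too short, which counts as a hit.

Now the hydrogen in motion. Its carbon side begins with H1-C1 measuring 1.10 Å at the reactant end of the path. At the saddle point I find H1-C1 measuring 1.26 Å at the transition state. Its oxygen side comes in with H1-O5 measuring 1.38 Å. The forecast of 1.35 Å for H1-O5 was 0.03 Å too short, which counts as a hit. The path ends with H1-O5 measuring 0.98 Å at the product end of the path.

What does the saddle point do as a motion? The optimised structure has a single imaginary frequency of 1026i cm-1. I take that mode bond by bond. Of the stretching of the three forming and breaking bonds in the imaginary mode, H1-O5 makes up 55%. Of the stretching of the three forming and breaking bonds in the imaginary mode, H1-C1 makes up 44%. Of the stretching of the three forming and breaking bonds in the imaginary mode, C3-O6 makes up 2%. Along the path the bonds change in one stage.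

I need a measure of bonding now, so I fix the terms. By bond order is meant the Wiberg bond order in the IAO basis, by charge the IAO charge, at B3LYP-D3(BJ)/def2-SVP.

The three drawn bonds of my list come to a bond order of 0.25 for C3-O6 at the transition state, a bond order of 0.54 for H1-C1 and a bond order of 0.31 for H1-O5. In the same ring I also find a bond order of 1.29 for C1-C3, a bond order of 1.47 for O6-C7 and a bond order of 1.41 for C7-O5.

What about the atoms? The hydrogen in motion goes with a charge of 0.16 e on H1 at the reactant end of the path and a charge of 0.26 e on H1 at the transition state. The oxygen O6 goes with a charge of -0.36 e on O6 at the reactant end of the path and a charge of -0.51 e on O6 at the transition state.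

How far has each bond come? C3-O6 has covered 72% of the way to its product bond order. H1-C1 has covered 45% of the way to its product bond order. H1-O5 has covered 38% of the way to its product bond order. C3-O6 is further along than H1-C1 at the transition state. At the transition state, C3-O6 is further along than H1-O5. On average the three forming and breaking bonds stand at 52% of their change in bond order at the transition state.

And where does the saddle point stand as a whole? The blind forecast that the transition state would be central holds: the transition state is central.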